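Hydroxyl, methyl and amino groups sit on the four reacting carbons of `C/[C:9](O)=[C:8](C)\[C:5](O)=[CH:6]/N>>C[C:9]1(O)[CH:6](N)[C:5](O)=[C:8]1C`. Sorted by what happens to the bonds, this step stands with steps that start from one molecule, from a public data set, recomputed alike, in which likewise a carbon-carbon bond forms, a carbon-carbon single bond becomes a double bond and two carbon-carbon double bonds become single bonds. The sorting looks at the changing bonds and at which of them share an atom, at nothing beyond in the molecule; the members hold up to 10 non-hydrogen atoms.

What does the reactant hold? It is a diene whose backbone runs C9, C8, C5, C6, with the double bonds C9-C8 and C5-C6 on either side of the single bond C5-C8.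

Which group stands on which carbon? C9 carries a methyl group and a hydroxyl group. C8 carries a methyl group, and C5 a hydroxyl group. C6, at the other end of the backbone, carries an amino group and one hydrogen.

Which bonds change? The two ends of the backbone join, and the new bond C9-C6 forms. C5-C6 drops to a single bond, C9-C8 drops to a single bond, and C5-C8 rises to a double bond. At the saddle point the reacting atoms form a ring of four atoms.

What is new in the product? It is a cyclobutene, `C[C:8]1=[C:5](O)[CH:6](N)[C:9]1(C)O`. C9 is a ring carbon with four single bonds that bears methyl and hydroxyl, C6 is one that bears amino and hydrogen, and C5, with its hydroxyl, and C8, with its methyl, share the ring's double bond.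

Electronic energies in the gas phase, barriers from the minimum at the reactant end of the path; both levels on geometries from B3LYP-D3(BJ)/def2-SVP. This step's barrier reads 40.8 kcal/mol at B3LYP/def2-SVP and 40.5 kcal/mol at B3LYP-D3(BJ)/def2-SVP, a move by -0.3 kcal/mol. The 388 steps of its class computed alike show -0.5 kcal/mol in the median for that change, eight of ten between -1.2 kcal/mol and +0.1 kcal/mol: this step lies inside that span. Between B3LYP/def2-SVP and B3LYP-D3(BJ)/def2-SVP the class's median move is small, -0.5 kcal/mol: on a next step of this class computed alike it is the allowance that counts: 0.7 kcal/mol around the barrier at B3LYP/def2-SVP with the median added, as in eight of ten or more of these steps. This step's own two misses: 0.3 kcal/mol with nothing added, 0.2 kcal/mol with the median added (40.3 kcal/mol against 40.5 kcal/mol); the second is within the allowance. This step belongs to the 388 steps counted.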